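Student: In this step, `[C@@H]12C=C([C@H]([CH:3][C@H]2C(=O)O)O1)COC(=O)C.O(C(=O)[CH:1]=[CH2:8])C>>CC(=O)OCC1=C[C@H]2[C@H](C(=O)O)[C@H:3]([CH2:8][CH:1]C(OC)=O)[C@@H]1O2`, how do I work out what happens at the reacting carbons?

Tutor: How high is the barrier to joining C3 of the substrate to C8 of the methyl acrylate? Begin with the drawn structures. C3 is the radical carbon, a ring carbon bearing one hydrogen. One ring neighbour of C3 carries the carboxylic acid group. The other is a bridgehead carbon bonded to the ring oxygen and to the ring alkene carbon that holds the acetoxymethyl side chain. In the methyl acrylate, C8 is the methylene end of the double bond, and C1 carries the ester group. One new bond is needed: C3-C8 forms. C8-C1 becomes single. In the product, C1 is the radical carbon, beside the ester group. As drawn, the step is an addition of a carbon radical to an alkene bearing an acceptor group.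

How close are C3 and C8 in the transition structure, and what has become of the double bond there? The calculation returns C3-C8 at 2.32 Å at the saddle point, next to a C8-C1 distance of 1.35 Å in the transition structure. For comparison, the reactant has C8-C1 measuring 1.32 Å at the reactant end. The product has C8-C1 at 1.48 Å at the end of the path, along with C3-C8 of length 1.55 Å at the end of the path.

Now for the energies: gas-phase electronic energy is meant, counted from the two partners' complex. OrbMol v2 (a neural network potential) provided both energies and geometries. How high is the climb to the transition state? The step has a 4.7 kcal/mol barrier. And where does the step finish? The calculation returns a reaction energy of -26.6 kcal/mol from start to end of the path. Just one starting arrangement and conformer of the partners was followed. The potential was fitted to ωB97M-V with def2-TZVPD.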